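The methoxycarbonyl member: `COC(=O)[C:9]1=[C:5](C(F)(F)F)[CH2:3][S:4](=O)(=O)[CH2:6]1>>COC(=O)[C:9]([C:5](C(F)(F)F)=[CH2:3])=[CH2:6].O=[S:4]=O`

The 4-cyanophenyl member: `N#Cc1ccc([C:9]2=[C:5](C(F)(F)F)[CH2:3][S:4](=O)(=O)[CH2:6]2)cc1>>N#Cc1ccc([C:9]([C:5](C(F)(F)F)=[CH2:3])=[CH2:6])cc1.O=[S:4]=O`

Taken from left to right as drawn, the one reaction is a cheletropic loss of sulfur dioxide from a 3-sulfolene to a diene and so is the other.

Both reactions start from the same five-membered ring: S4 is joined to C3 and C6, C3 is bound to C5, C6 is bound to C9, and a C5-C9 double bond closes the ring. In both, S4 carries two oxygens and C5 carries a trifluoromethyl group.

On the left-hand side of each reaction stands that one ring compound. On the right-hand side stand two molecules: sulfur dioxide, made up of S4 and its two oxygens, and an open-chain diene with C3 and C6 as its methylene ends and C5 and C9 as its inner carbons. C3-S4 and C6-S4 break, and the ring is gone. C3-C5 rises to a double bond, C9-C6 rises to a double bond, and C5-C9 drops to a single bond.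

One group separates the two members: the group on C9. In the methoxycarbonyl member, C9 carries the ester group through its carbonyl carbon. In the 4-cyanophenyl member, C9 carries a benzene ring, with the cyano group on the ring carbon opposite the point of attachment. C9 is itself an atom whose bonds change, and the changed group sits directly on it on each side. On the left-hand side, that makes it a substituent on a ring carbon next to C6, whose bond to S4 breaks. On the right-hand side, it is a substituent on an inner carbon of the diene, next to the methylene end C6.

Neither the kind of energy nor the level changes: each number is an electronic reaction energy at B3LYP-D3(BJ)/def2-SVP; the structures of reactants and products were optimised once, in the gas phase, and both media use them; lower means more negative or less positive, and a lower member is named only where the two differ by more than 1.0 kcal/mol; a reaction energy is, for both members, the difference between the separate, relaxed molecules of the two sides, left-hand side subtracted from right-hand side.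

For the reaction energy in the gas phase the calculation returns 6.3 kcal/mol for the methoxycarbonyl member and 6.9 kcal/mol for the 4-cyanophenyl member; with a difference of 0.6 kcal/mol no lower member is named.

In a conductor-like polarizable continuum model of toluene the methoxycarbonyl member shows a reaction energy of 7.8 kcal/mol, the 4-cyanophenyl member one of 9.1 kcal/mol, so that the methoxycarbonyl member lies 1.3 kcal/mol lower.

Subtracting the methoxycarbonyl member's reaction energy from the 4-cyanophenyl member's gives the energy of a formal exchange: the 4-cyanophenyl member's reaction forwards, the methoxycarbonyl member's backwards.

The shifts from the gas phase to the conductor-like model of toluene are +1.5 kcal/mol (the methoxycarbonyl member) and +2.2 kcal/mol (the 4-cyanophenyl member); that takes the difference from +0.6 kcal/mol to +1.3 kcal/mol: a change of 0.7 kcal/mol.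

For this class the count runs over 365 pairs, which draw on 285 reactions: a reaction energy shifts by 1.7 kcal/mol in the median, a difference by 0.2 kcal/mol (sizes only); eight in ten differences change by 0.5 kcal/mol at most; a lower member can be named in the gas phase in 269 pairs: in the conductor-like model of toluene the same member is lower in 262, the other in none, and the call is too close in 7; this pair was itself counted.

Looking ahead to the next pair of this class, carry the difference in the gas phase over unchanged; eight times out of ten the difference in the conductor-like model of toluene lies within 0.5 kcal/mol of that; the lower member stays the lower in 262 of 269 pairs that can be ranked; the 0.2 kcal/mol of a difference compares with 1.7 kcal/mol for a reaction energy on its own: at least double; whether the continuum model is right in itself, these counts do not say.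

The rule, applied to this pair, misses by 0.7 kcal/mol, outside the 0.5 kcal/mol allowed; in the gas phase no lower member can be named, while in the conductor-like model of toluene the methoxycarbonyl member lies lower.

How often such an estimate holds was counted on some computed cases of the class; for further cases it may hold less often.

A basis as small as def2-SVP describes oxidised sulfur poorly. B3LYP-D3(BJ)/def2-SVP puts the gas-phase reaction energies too low: on the same geometries ωB97M-V/def2-TZVP gives +14.4 kcal/mol for the methoxycarbonyl member and +15.5 kcal/mol for the 4-cyanophenyl member.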